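In `COc1cccc([C@H:1]([C:8]#[CH:5])[O:4][CH:3]=[CH2:6])c1` the carbon C1 carries four different neighbours: a hydrogen, the aryl ring with its methoxy group in the meta position, the alkyne carbon C8 and the ether oxygen O4. The alkyne ends at C5, which bears only a hydrogen. On the other side of O4 stands a vinyl group, C3 and the terminal methylene C6.

What must happen to reach `COc1cccc([CH:1]=[C:8]=[CH:5][CH2:6][CH:3]=[O:4])c1`? C6-C5 forms and O4-C1 breaks. C3-O4 rises to a double bond, and so does C1-C8. C6-C3 drops to a single bond, and C8-C5 drops from a triple to a double bond. The reacting atoms form a ring of six atoms at the transition state.

How high should the climb be? The forecaster reasoned that positive character at C1 would spread into the aryl ring and ease the step somewhat. It reasoned that the meta methoxy group would count for next to nothing there. The unsubstituted ends C5 and C6 were expected to meet easily. The forecaster thought that bending the linear alkyne would cost something extra.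

And the energy of reaction? The forecaster argued that the new carbonyl group should be the main driving force. It thought that the allene would take some of this back, and that its conjugation with the ring would return a part.

An energy needs a convention: the level is ωB97M-V/def2-TZVP//B3LYP-D3(BJ)/def2-SVP in the gas phase and the energies are given in electronic energy, unless something else is named; a barrier is counted from the reactant at its lowest located minimum. For this saddle point the calculation finds a barrier in electronic energy above the reactant at its lowest located minimum at ωB97M-V/def2-TZVP//B3LYP-D3(BJ)/def2-SVP in the gas phase that comes to 30.3 kcal/mol. On the height of the climb, the blind forecast of 29.0 kcal/mol for the barrier in electronic energy above the reactant at its lowest located minimum at ωB97M-V/def2-TZVP//B3LYP-D3(BJ)/def2-SVP in the gas phase lies 1.3 kcal/mol under the calculated value and counts as a hit. The blind forecast of -16.0 kcal/mol for the reaction energy in electronic energy between the separate, relaxed molecules of the two sides at ωB97M-V/def2-TZVP//B3LYP-D3(BJ)/def2-SVP in the gas phase lies 9.1 kcal/mol over the calculated value.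

Which other numbers describe the same saddle point? Zero-point energy is the vibrational energy that a molecule keeps even in its lowest vibrational state. With it included, going from electronic energy to electronic energy with zero-point energy at B3LYP-D3(BJ)/def2-SVP in the gas phase lowers the barrier, counted from the reactant at its lowest located minimum, by 1.7 kcal/mol. One kind further, going from electronic energy to enthalpy at B3LYP-D3(BJ)/def2-SVP in the gas phase lowers the barrier, counted from the reactant at its lowest located minimum, by 2.0 kcal/mol. The harmonic free energy yields a barrier in free energy (harmonic, 1 atm) above the reactant at its lowest located minimum at ωB97M-V/def2-TZVP//B3LYP-D3(BJ)/def2-SVP in the gas phase that comes to 29.4 kcal/mol. Treating the low modes after Grimme leaves a barrier in free energy (low modes after Grimme, 1 atm) above the reactant at its lowest located minimum at ωB97M-V/def2-TZVP//B3LYP-D3(BJ)/def2-SVP in the gas phase that comes to 29.1 kcal/mol. At the other standard state the molecule shows a barrier in free energy (low modes after Grimme, 1 M) above the reactant at its lowest located minimum at ωB97M-V/def2-TZVP//B3LYP-D3(BJ)/def2-SVP in the gas phase that comes to 29.1 kcal/mol.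

From where else can one count? The path itself ends in a minimum on the reactant side, and from there the computed structures give a barrier in electronic energy above the minimum at the reactant end of the path at ωB97M-V/def2-TZVP//B3LYP-D3(BJ)/def2-SVP in the gas phase that comes to 29.5 kcal/mol.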